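`C/[C:9](C1CCCC1)=[S+:3]\[O-:2].FC(F)(F)[C:5]#[CH:7]`

Two bonds have to be made, C9-C5 and O2-C7, and two multiple bonds, C9-S3 and C5-C7, each have to give up one bond: `C/[C:9](C1CCCC1)=[S+:3]\[O-:2].FC(F)(F)[C:5]#[CH:7]>>C[C@:9]1(C2CCCC2)[S:3][O:2][CH:7]=[C:5]1C(F)(F)F`. The step drawn here, read from left to right, is a 1,3-dipolar cycloaddition of a sulfine (a thiocarbonyl oxide) to an alkyne.

Start with the sulfine, `C/[C:9](=[S+:3]\[O-:2])C1CCCC1`. C9 is its carbon end: double-bonded to S3, and carrying a methyl group and a cyclopentyl ring joined through one ring carbon, so C9 has no hydrogen. S3 bears the formal plus charge and carries O2, which bears the formal minus charge. The chain of C9, S3 and O2 is the three-atom partner, with C9 and O2 as its two ends.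

The other partner, `[CH:7]#[C:5]C(F)(F)F`, is a terminal alkyne. C7 is the end with the hydrogen; C5 is the inner alkyne carbon and carries the trifluoromethyl group.

Now the pairing, as drawn. C9 goes to C5 and O2 goes to C7, so the carbon with the methyl and cyclopentyl groups ends up bonded to the carbon with the trifluoromethyl group, and the oxygen ends up on the carbon with the hydrogen. C9-S3 drops to a single bond. C5-C7, a triple bond in the alkyne, is a double bond in the product. At the saddle point the reacting atoms form a ring of five atoms.

The product is `C[C@:9]1(C2CCCC2)[S:3][O:2][CH:7]=[C:5]1C(F)(F)F`. New in it is a five-membered ring of C9, S3, O2, C7 and C5. The formal charges are gone, and C9 now bears four single bonds and is drawn with a defined configuration.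

Gas phase, electronic energies, barriers from the separated molecules; the geometries come from B3LYP-D3(BJ)/def2-SVP. 18.1 kcal/mol at M06-2X/def2-TZVP, 17.2 kcal/mol at ωB97M-V/def2-TZVP: this step's barrier moves by -0.9 kcal/mol between the two. For that change the class's median is -0.5 kcal/mol over 511 steps computed alike; eight of ten lie between -1.1 kcal/mol and +0.2 kcal/mol; this step lies inside that span. A small median move, -0.5 kcal/mol: on a next step of this class computed alike allow for 0.7 kcal/mol around the barrier at M06-2X/def2-TZVP with the median added: so near the sum came to the barrier at ωB97M-V/def2-TZVP in eight of ten or more of these steps. For this step the sum is 17.6 kcal/mol and the barrier at ωB97M-V/def2-TZVP 17.2 kcal/mol: 0.4 kcal/mol apart, within the allowance.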